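`CCC[C:8]1=[CH:9][CH2:2][S:5](=O)(=O)[CH2:4]1`

What becomes of the bonds C2-S5 and C4-S5 in `CCC[C:8]1=[CH:9][CH2:2][S:5](=O)(=O)[CH2:4]1>>CCC[C:8]([CH:9]=[CH2:2])=[CH2:4].O=[S:5]=O`?

The step drawn here, read from left to right, is a cheletropic loss of sulfur dioxide from a 3-sulfolene to a diene.

Both of these bonds break, and the sulfur atom S5 ends up bonded to neither carbon.

What does the reactant look like around them? It is a five-membered ring of C8, C9, C2, S5 and C4. S5 carries two doubly bonded oxygens, and its two ring partners are the methylene carbons C2 and C4. C2 is bonded to C9, and C4 to C8. C8 and C9 share the ring's carbon-carbon double bond. C9 bears one hydrogen, while C8 bears a propyl chain and no hydrogen.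

What do the four carbons become? C2-C9 rises to a double bond, C8-C4 rises to a double bond, and C9-C8 drops to a single bond. The result is the open-chain diene `[CH2:2]=[CH:9][C:8](=[CH2:4])CCC`, with C2 and C4 as its methylene ends and the propyl chain on C8.

What is the second product? S5 departs with its two oxygens as the separate molecule `O=S=O`.

All barriers rest on electronic energies from B3LYP-D3(BJ)/def2-SVP; a barrier is counted from the reactant at its lowest located minimum; nothing was optimised in a solvent model: the gas-phase geometries are kept, and the energy in such a model is computed on them as they are.

The barrier of this step is 20.1 kcal/mol in the gas phase, 21.0 kcal/mol in a conductor-like polarizable continuum model of toluene; the shift with the change of medium is +0.9 kcal/mol.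

With 494 steps of this class counted, eight of ten shifts lie from +0.1 kcal/mol to +1.2 kcal/mol, around a median of +0.7 kcal/mol; this step belongs to those counted and lies within that span.

When a further step of the class is taken up, the barrier in the conductor-like model of toluene is estimated as the one in the gas phase plus 0.7 kcal/mol, the margin being 0.6 kcal/mol (so far does the span reach from its median); the margin takes up the spread of the shift: how near a continuum model comes to a real solvent is another matter; with 0.6 kcal/mol of margin on 0.7 kcal/mol, eight cases of ten share the sign of the shift, while its size runs from +0.1 kcal/mol to +1.2 kcal/mol.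

On the present step 20.1 kcal/mol plus 0.7 kcal/mol comes out at 20.8 kcal/mol; computed in the conductor-like model of toluene, the barrier is 21.0 kcal/mol, and that leaves 0.2 kcal/mol, inside the margin; without the 0.7 kcal/mol of the rule the gap is 0.9 kcal/mol. B3LYP-D3(BJ)/def2-SVP puts this step's gas-phase barrier too low: on the same geometries ωB97M-V/def2-TZVP gives 34.8 kcal/mol.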